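`COC(=O)O[C:6]1=[CH:10][CH:9]=[C:3](C)[CH2:7][S:4](=O)(=O)[CH2:8]1`

A forecaster's first look falls on the sulfur in the seven-membered ring, held between C7 and C8: `COC(=O)O[C:6]1=[CH:10][CH:9]=[C:3](C)[CH2:7][S:4](=O)(=O)[CH2:8]1>>COC(=O)O[C:6](/[CH:10]=[CH:9]\[C:3](C)=[CH2:7])=[CH2:8].O=[S:4]=O`.

As drawn, from left to right, this step is a cheletropic loss of sulfur dioxide from a 2,7-dihydrothiepine 1,1-dioxide to a hexa-1,3,5-triene whose middle double bond is cis along the chain.

The forecaster reasoned that C7-S4 and C8-S4 would break in one event, while the two ring double bonds would shift outward to the chain ends. It argued that a flexible ring should open with ease and that the conjugation gained in the product should help. It guessed a single figure for the barrier above the reactant.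

The two bonds were expected to differ. The forecaster reasoned that a lone pair on the oxygen at C6 could pass density toward C8 and ease any positive character there. It judged the methyl group on C3 a weaker donor for C7. The forecaster concluded that C8-S4 would be stretched further than C7-S4. It expected both bonds to stop short of full separation. It pictured the carbon-sulfur bonds and the double bonds as partway through their change at the top of the path. The forecaster concluded that the transition state would be central.

Each of those claims rests on something that has to be known, and a claim is only as good as the number behind it. Three things need asking: what the top of the path is, how far the bonds have come, and what the climb costs.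

The top of the path must be a true saddle point before anything else is read from it. The optimised structure has a single imaginary frequency of 247i cm-1. How is that motion shared between the two carbon-sulfur bonds? Of the stretching of the two breaking bonds in the imaginary mode, C7-S4 makes up 46%.

How far has each of these bonds opened at the top of the path? The calculation has a C7-S4 distance of 1.83 Å at the reactant end of the path and a C7-S4 distance of 2.52 Å at the transition state. The forecast of 2.35 Å for C7-S4 was 0.17 Å too short. For the other bond, the optimised structures hold a C8-S4 distance of 1.85 Å at the reactant end of the path and a C8-S4 distance of 2.08 Å at the transition state. The forecast of 2.50 Å for C8-S4 was 0.42 Å too long. C7-S4 at the transition state, 2.52 Å, is longer than C8-S4, 2.08 Å.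

A distance alone leaves open how much bonding remains, and that calls for a second measure. Here the bond orders are of Wiberg's kind, in the IAO basis and the charges are IAO charges, at B3LYP-D3(BJ)/def2-SVP. The saddle point shows C7-S4 with a bond order of 0.21 at the transition state and C8-S4 with a bond order of 0.46. C7-S4 has made 72% of its change in bond order, and C8-S4 has made 39% of its change in bond order. At the transition state, C7-S4 is further along than C8-S4.

What of the carbon chain? The drawn product has double bonds at C7-C3, C9-C10 and C6-C8, and the drawn ring has its double bonds at C3-C9 and C10-C6. The saddle point shows C7-C3 with a bond order of 1.53 at the transition state, C9-C10 with a bond order of 1.51 and C6-C8 with a bond order of 1.29. The two ring bonds show C3-C9 with a bond order of 1.28 and C10-C6 with a bond order of 1.32.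

Where, then, does the saddle point stand along the path? On average the two breaking bonds stand at 56% of their change in bond order. The blind forecast that the transition state would be central holds: the transition state is central.

That leaves the cost of the step, and a cost needs a stated reference. Here barriers are counted from the reactant at its lowest located minimum; unless something else is named they are given in electronic energy, in the gas phase, at ωB97M-V/def2-TZVP//B3LYP-D3(BJ)/def2-SVP. The balance between the two ends of the step is a reaction energy in electronic energy between the separate, relaxed molecules of the two sides at ωB97M-V/def2-TZVP//B3LYP-D3(BJ)/def2-SVP in the gas phase that comes to 24.4 kcal/mol.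

Does a surrounding medium shift the height of the climb? Going from the gas phase to the SMD (solvation model based on density) continuum model of acetonitrile at B3LYP-D3(BJ)/def2-SVP, in electronic energy, moves the barrier, counted from the reactant at its lowest located minimum, by 0.0 kcal/mol, which counts as about the same. The other medium tells its own part: going from the gas phase to the SMD (solvation model based on density) continuum model of toluene at B3LYP-D3(BJ)/def2-SVP, in electronic energy, moves the barrier, counted from the reactant at its lowest located minimum, by 0.1 kcal/mol, which counts as about the same.

And how does the height depend on the method chosen? On the geometries optimised at B3LYP-D3(BJ)/def2-SVP, the saddle point's and those of the minima on both sides, the barrier in electronic energy above the reactant at its lowest located minimum in the gas phase comes to 22.5 kcal/mol at B3LYP-D3(BJ)/def2-SVP, 36.1 kcal/mol at M06-2X/def2-TZVP, 33.1 kcal/mol at ωB97X-D/6-311+G(d,p), 37.3 kcal/mol at ωB97X-D/def2-TZVP and 39.0 kcal/mol at ωB97M-V/def2-TZVP. The blind forecast of 31.0 kcal/mol for the barrier in electronic energy above the reactant at its lowest located minimum at ωB97M-V/def2-TZVP//B3LYP-D3(BJ)/def2-SVP in the gas phase was 8.0 kcal/mol too low.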